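`CN(C)C(=O)[C:3]1=[CH:7][CH2:1]N(C)[CH2:6]1`

In this case the reacting atoms can be placed from the structures alone. The reactant is a five-membered ring of four carbons and one nitrogen, and the nitrogen carries a methyl group. A dimethylamide group sits on C3, which is one end of the ring's single carbon-carbon double bond; C7, at the other end, carries one hydrogen. C1 and C6 are the two methylene carbons of the ring, and each is bonded to the nitrogen. C6 is the neighbour of C3, the carbon with the amide group, and C1 is the neighbour of C7. One hydrogen on C1 is named H1, and one hydrogen on C6 is named H6.

The reaction as drawn is `CN(C)C(=O)[C:3]1=[CH:7][CH2:1]N(C)[CH2:6]1>>CN(C)C(=O)[c:3]1[cH:7][cH:1]n(C)[cH:6]1.[H][H]`. Two carbon-hydrogen bonds break, H1-C1 and C6-H6, and H1-H6 forms, so the ring loses a molecule of dihydrogen. The two hydrogens leave the two carbons that flank the ring nitrogen. In the drawn product C1-C7 rises to a double bond. C3-C6 rises to a double bond as well. C7-C3 drops to a single bond. The methyl group stays on the nitrogen and the dimethylamide group stays on C3. One hydrogen remains on each of C1 and C6, and the hydrogen on C7 stays where it is. The product ring therefore has the same five atoms as the reactant ring, with two double bonds where the reactant had one.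

How high a barrier does this loss of dihydrogen carry? No structure was relaxed in a solvent: each number there rests on single points at the gas-phase geometries and is set against the gas phase; energies are electronic, at B3LYP-D3(BJ)/def2-SVP, the barrier counted from the minimum at the reactant end of the path; 0.5 kcal/mol or less counts as about the same. The calculation gives this loss of dihydrogen a barrier of 44.7 kcal/mol in the gas phase. In the conductor-like model acetonitrile lowers the barrier by 1.2 kcal/mol and toluene lowers it by 0.6 kcal/mol. In SMD acetonitrile lowers the barrier by 1.0 kcal/mol and toluene lowers it by 0.2 kcal/mol: the second counts as about the same as in the gas phase. Which of the two continuum models is used, the conductor-like one or SMD, moves the barrier by no more than 0.5 kcal/mol for either solvent. By charge is meant the IAO charge. The named atoms are the ring carbons C1, C3, C6 and C7 and the hydrogens H1 and H6: H1-C1 and C6-H6 break, H1-H6 forms, C1-C7 and C3-C6 rise to double bonds, and C7-C3 drops to a single bond. Signs aside, the named atoms bear 0.23 e less charge at the transition state than at the reactant end of the path. Take 100 steps computed alike whose named atoms bear over 0.10 e less charge, signs aside, at the transition state: acetonitrile in the conductor-like model lowers the barrier in 31 of them, leaves it about the same in 36 and raises it in 33; this step is among the 31 with the lower barrier; in SMD acetonitrile lowers this step's barrier.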